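Which bonds have to be made and which broken, by atom label, in `C[N-:5][N+:2]#[C:7]c1ccc(F)cc1.CCO[C:8]#[CH:3]>>CCO[c:8]1[n:5](C)[n:2][c:7](-c2ccc(F)cc2)[cH:3]1`?

As drawn, from left to right, this step is a 1,3-dipolar cycloaddition of a nitrile imine to an alkyne.

Two bonds are new on the product side, C7-C3 and N5-C8. No bond is gone: every atom of the two molecules on the left stands in the product.

What is each molecule on the left? The nitrile imine is an open chain of three reacting atoms, C7, N2 and N5. C7 is triple-bonded to N2, and N2 is joined to N5 by a single bond. N2 carries a formal positive charge and N5 a formal negative charge. The alkyne is a terminal one, with C3 and C8 joined by a triple bond.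

What sits at the reacting atoms? C7 carries a phenyl ring, and that ring has a fluorine para to its point of attachment. N5 carries a methyl group. C8 carries an ethoxy group through its oxygen, and C3 carries one hydrogen.

What is the molecule on the right? It is a neutral five-membered ring with two adjacent nitrogens, and neither nitrogen bears a formal charge.

How do the labelled atoms lie in that ring? Going round it, they stand in the order C8, N5, N2, C7, C3, and C3 closes back onto C8. C7-N2 and C3-C8, each triple on the left, are ring bonds on the right.

Each reaction energy is taken between the separate, relaxed molecules of the two sides; electronic energies in the gas phase are used throughout; one set of geometries, optimised at B3LYP-D3(BJ)/def2-SVP, serves both levels.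

The reaction energy of this step is -120.4 kcal/mol at B3LYP-D3(BJ)/def2-SVP, -111.5 kcal/mol at B3LYP-D3(BJ)/def2-TZVP, a shift of +8.9 kcal/mol.

Within the class, over 384 counted steps, the median shift is +8.7 kcal/mol, with eight of ten between +7.9 kcal/mol and +10.2 kcal/mol; this step is among those counted and lies inside that span.

With a further step of this class in hand, add 8.7 kcal/mol to its reaction energy at B3LYP-D3(BJ)/def2-SVP to estimate the one at B3LYP-D3(BJ)/def2-TZVP, allowing 1.5 kcal/mol, that span's farthest reach from its median; that margin is on the change of level alone.

For this step the rule yields -120.4 kcal/mol plus 8.7 kcal/mol, that is -111.7 kcal/mol, against -111.5 kcal/mol at B3LYP-D3(BJ)/def2-TZVP; 0.2 kcal/mol apart, inside the margin.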